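`C[Si](C)(C)[c:8]1c(=O)o[cH:3][cH:7][cH:4]1.[CH:6]#[CH:9]`

What happens to the addition of ethyne to a six-membered ring ester when the group on C8 is trimethylsilyl in one molecule and chloro in the other? The trimethylsilyl member runs as `C[Si](C)(C)[c:8]1c(=O)o[cH:3][cH:7][cH:4]1.[CH:6]#[CH:9]>>C[Si](C)(C)[C@:8]12C(=O)O[C@H:3]([CH:7]=[CH:4]1)[CH:9]=[CH:6]2`, and the chloro member runs as `O=c1o[cH:3][cH:7][cH:4][c:8]1Cl.[CH:6]#[CH:9]>>O=C1O[C@@H:3]2[CH:7]=[CH:4][C@@:8]1(Cl)[CH:6]=[CH:9]2`. Each ring holds six atoms: a ring oxygen, the carbonyl carbon and four further carbons. Along the labels, C8 carries the varied group and stands next to the carbonyl carbon, C3 stands next to the ring oxygen, and C4 and C7 lie between them. Two bonds form, C8-C6 and C3-C9, and these join the two ends of ethyne to the two ends of this four-carbon stretch. In the product, C4-C7 rises to a double bond, C8-C4 drops to a single bond, C7-C3 drops to a single bond and C6-C9 drops from a triple to a double bond. The varied group thus sits directly on an atom that gains a bond. C3, the atom that gains the other new bond, stands three ring bonds from C8 along either side of the ring.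

Three questions are open. Does the barrier change with this group, and in which direction? Does C8 carry the same charge at the transition state in both members? Do C3-C9 and the other reacting atoms register the change at all?

The first question needs energies. Unless something else is named, an energy here is an electronic energy at ωB97M-V/def2-TZVP on geometries from B3LYP-D3(BJ)/def2-SVP in the gas phase, and a barrier is counted from the separated molecules. From the chloro member to the trimethylsilyl member the barrier in electronic energy above the separated molecules at ωB97M-V/def2-TZVP//B3LYP-D3(BJ)/def2-SVP in the gas phase goes up by 1.8 kcal/mol, from 21.9 kcal/mol to 23.7 kcal/mol.

Attention now moves to the two transition states. The bond orders are of Wiberg's kind, in the IAO basis and the charges are IAO charges, at B3LYP-D3(BJ)/def2-SVP. The transition state is early in both members. C8-C6 is the new bond at the atom that carries the varied group, and the charge on C8 is the place to look. In the calculation, the charge on C8 at the transition state of the chloro member, -0.07 e, is more positive than that at the transition state of the trimethylsilyl member, -0.32 e. The next bond to ask about is C3-C9, across the ring from the varied group. How far have the two new bonds come, how evenly do they change, and what charges do C3, C6 and C9 carry? The two members are about the same in the mean share of their change in bond order that the two forming bonds have made, the charge on C3, the charge on C6, the charge on C9 and the synchronicity, all at the transition state.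

Where does the step end for each member? At the end of the step, the reaction energy in electronic energy between the separate, relaxed molecules of the two sides at ωB97M-V/def2-TZVP//B3LYP-D3(BJ)/def2-SVP in the gas phase for the chloro member, -39.1 kcal/mol, is lower than that for the trimethylsilyl member, -36.4 kcal/mol. And how do the two barriers stand with the method used for the geometries themselves? The barrier in electronic energy above the separated molecules at B3LYP-D3(BJ)/def2-SVP in the gas phase for the trimethylsilyl member, 19.4 kcal/mol, is higher than that for the chloro member, 17.9 kcal/mol.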